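How high is the barrier when an iridium hydride complex meets a ketone that carries a nitrosamine group? The drawing sets the nitrosamine ketone beside the iridium hydride complex: `CCCN(C[C:1](C)=[O:2])N=O.[IrH+:5]<-1<-2<-3<-4<-5(<-[c]6(C)[c]4([c]1([c-]2(C)[c]63C)C)C)[N](S(=O)(=O)c1ccc(C)cc1)CC[NH2:3]5>>CCCN(C[C@H:1](C)[OH:2])N=O.[Ir+:5]1<-2<-3<-4<-5([N](S(=O)(=O)c6ccc(C)cc6)CC[NH:3]1)<-[c]1(C)[c]2(C)[c-]5(C)[c]4([c]31C)C`. A neural network potential named OrbMol v2 yielded both geometries and energies. Reading the drawing begins at the metal, where Ir5 carries H5 directly. The ligands on Ir5 at the start include pentamethylcyclopentadienyl and a tosylated ethylenediamine. Both nitrogen atoms of that diamine are bonded to Ir5: N3, which carries H3, and the nitrogen holding the sulfonyl group. The whole is neutral, as the charges drawn on the metal and on its ring cancel. In the partner, C1 is the carbonyl carbon, joined to O2, to a methyl group and to a methylene group. That methylene group leads to the nitrogen bearing the nitroso group and a propyl chain. At the start and at the end the two drawn molecules lie together as one complex. What happens here is a transfer of two hydrogens, one from iridium and one from nitrogen, to a carbonyl group. By the drawing, C1-H5 and O2-H3 form, and Ir5-H5 and N3-H3 break. After the step, C1 is drawn as a stereocentre holding the former H5, O2, the methyl group and the methylene group, and N3 stays bonded to Ir5.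

The drawing leaves questions open. Has H5 left the metal at the saddle point, and where is H3 by then? How straight are the paths of H5 and H3? What happens to O2-C1 and Ir5-N3 along the way?

Take first the bonds that H5 and H3 leave. Ir5-H5 is 1.60 Å before the step and 1.90 Å at the saddle, and before the step N3-H3 is 1.02 Å, at the transition state 1.21 Å. The hydride still bridges metal and carbon at the transition state, nearer to carbon, while the proton is on the move. Next come the bonds these atoms enter. C1-H5 moves from 1.27 Å in the transition structure to 1.10 Å after the step, and after the step O2-H3 reads 0.97 Å. No length is given for O2-H3 at the saddle point, where the method is less certain. The paths are described by the angles at the moving atoms. At the saddle point the angle Ir5-H5-C1 comes to 147°, and at the saddle point the angle N3-H3-O2 comes to 163°. The framework around them moves as well. O2-C1 goes from 1.21 Å before the step to 1.33 Å at the transition state and to 1.43 Å after the step, and before the step Ir5-N3 is 2.15 Å, at the saddle point 2.09 Å, after the step 1.92 Å.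

The energies remain. OrbMol v2 was fitted to ωB97M-V/def2-TZVPD, and a small network taught at this level on like steps corrected the electronic energies. The electronic energies hold no zero-point energy, while a hydrogen moves in this step. Gas-phase electronic energy is meant, measured from the starting minimum. The answer to the opening question is a barrier that comes to 26.7 kcal/mol. The barrier is counted from a single conformer and arrangement of the partners, and a lower one may exist. Counted from the start, the final form is 5.9 kcal/mol higher. The profile also gives 20.8 kcal/mol for the reverse step. This is a single step of the cycle, from a complex taken as formed.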